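The bonds to be made and broken can be read off the labels of the reaction as drawn: `C1CC1/[CH:1]=[CH:5]/COC/[CH:8]=[CH:6]/[CH:7]=[CH2:2]>>C1CC1[C@H:1]1[CH2:2][CH:7]=[CH:6][C@H:8]2COC[C@@H:5]21`. The step drawn here, read from left to right, is an intramolecular Diels-Alder reaction. Two bonds form, C2-C1 and C8-C5. Three double bonds of the reactant are spent on them: C2-C7, C6-C8 and C1-C5 each drops to a single bond, while C7-C6 rises to a double bond.

The reactant is one open chain with a cyclopropyl ring at one end. Start at the other end, at the terminal methylene carbon C2. It is double-bonded to C7, C7 is singly bonded to C6, and C6 is double-bonded to C8. These four carbons are the diene. From C8 the chain runs through a methylene group, an ether oxygen and a second methylene group to C5, and C5 is double-bonded to C1. These two carbons are the dienophile, so the tether between C8 and C5 is three atoms long.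

Now the groups at the reacting carbons. C2 carries two hydrogens, and C7 and C6 carry one hydrogen each. C8 and C5 each carry one hydrogen and one methylene group of the tether. The oxygen is attached to neither of them directly, since a methylene group stands between it and each of the two carbons. C1 carries one hydrogen and the cyclopropyl ring, and that ring is the one substituent in the molecule outside the tether. It stands on the carbon that bonds to C2.

The product has two rings that share the new C8-C5 bond. The six-membered ring runs through C1, C2, C7, C6, C8 and C5, and it keeps one double bond, C7-C6. The five-membered ring runs from C5 through methylene, oxygen and methylene to C8, which makes it a tetrahydrofuran ring. The cyclopropyl ring is carried through unchanged on C1, which is now a ring carbon bonded to C2 and C5. C1, C5 and C8 are drawn as stereocentres in the product. Reactant and product are isomers: every atom stays on board, and what changes is how C1, C2, C5, C6, C7 and C8 are joined.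

A bond's progress is the share made of its change in Wiberg bond order from end to end of the path; the energies, electronic, in the gas phase, at B3LYP-D3(BJ)/def2-SVP, count from the minimum at the reactant end of the path. 21.2 kcal/mol up to the saddle point, -35.4 kcal/mol from end to end of the path. The saddle point has C2-C1 at 2.36 Å (bond order 0.32) and C8-C5 at 2.15 Å (bond order 0.37). There the two forming bonds have come 35% of their way on the mean; in its class, 166 steps computed alike, the median is 35% and eight of ten lie between 33% and 38%: this step lies inside that span. Of these steps the half with a reaction energy of -36.3 kcal/mol or under has its saddle points at a median of 34%, the other half at 37%: in this class the bonds have come less far at the saddle points of the more downhill steps; this step is of the less downhill half. Three classes computed alike, in the order of their median reaction energies, each with that median and with the median of how far the bonds have come at its saddle points: this step's class, 166 steps: -36.3 kcal/mol, 35%; a [2+2] cycloaddition of a ketene with a carbonyl compound to a beta-lactone, 342 steps: -30.7 kcal/mol, 34%; a loss of dihydrogen from a five-membered ring (a 1,4-elimination across the ring), 128 steps: +10.1 kcal/mol, 47%. A next step of this step's class has 3 points to allow for around the class's median: eight of ten or more of its steps keep within that; less far the more downhill that next step is.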